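How high is the barrier of this copper step, and does it stay at that height once free energy is counted? The step to be judged is this one: `Cc1c[c:3]([Br:1])nc2c1ccc(=O)n2CCN(C)C.[Cu:4]<-1([N:2]2CCCC2=O)<-[n]2c(-c3cc(cc[n]31)C(C)(C)C)cc(C(C)(C)C)cc2>>[Cu:4]<-1(<-[n]2ccc(cc2-c2cc(cc[n]21)C(C)(C)C)C(C)(C)C)([c:3]1nc2c(ccc(=O)n2CCN(C)C)c(c1)C)([Br:1])[N:2]1C(CCC1)=O`. Both geometries and energies were produced by OrbMol v2, which is a neural network potential. Begin with what the drawing holds. As the drawing has it, Cu4-C3 and Cu4-Br1 form, and C3-Br1 breaks. The step is the cleavage of an aryl-halogen bond at a neutral copper complex, an oxidative addition. At the start Cu4 bears di-tert-butylbipyridine and a deprotonated pyrrolidinone. The bipyridine is bonded to Cu4 through both ring nitrogens, with a tert-butyl group on each pyridine ring, and the pyrrolidinone through N2, its ring nitrogen, next to the carbonyl group. Arrows in the drawing mark ligands that give both electrons of the bond. The other partner is a naphthyridinone: Br1 is on C3, a ring carbon bonded to a ring nitrogen, a methyl group is on the same ring, and the ring amide nitrogen carries a dimethylaminoethyl chain.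

Some things stay open on paper. Are the partners apart or in contact when the step begins? At the start the two drawn molecules make up a single complex. The aryl halide is not yet bound to Cu4 at the start, and its approach is part of the climb. This is a single step of the cycle, from a complex treated as already formed. Which spin state holds along the path? All three points were computed with paired spins, as a singlet.

How far has the old bond gone at the transition state? At the saddle point C3-Br1 comes to 2.24 Å; it is 1.91 Å before the step and 2.94 Å after the step. How far along are the new bonds? At the saddle point Cu4-C3 is 2.01 Å, after the step 1.89 Å. Cu4-Br1 is 2.41 Å at the saddle and 2.32 Å after the step. What happens to the angles at Cu4? At the saddle point the angle C3-Cu4-Br1 is 60°, after the step 88°. At the transition state the angle N2-Cu4-C3 is 89°, after the step 80°. And the bond to the pyrrolidinone? Cu4-N2 passes from 1.96 Å in the transition structure to 1.89 Å after the step.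

OrbMol v2 approximates ωB97M-V/def2-TZVPD, and a small network trained at this level on similar steps corrected the electronic energies. Do the electronic energies include vibrational terms? Zero-point energy is left out of the electronic energies. Energies are gas-phase electronic energy, counted from the first minimum, save where noted. The step passes through a saddle point 25.9 kcal/mol above the start in electronic energy. The start is one located arrangement of the partners, in one conformer, which need not be the lowest. Where does the step end? The second minimum sits 18.9 kcal/mol above the first in electronic energy. That leaves an activation barrier of 7.0 kcal/mol in electronic energy for the way back. The step then carries an activation barrier of 23.7 kcal/mol in free energy (298 K, one atmosphere, low modes treated after Grimme), and the free energy of the step at 298 K comes to 15.1 kcal/mol. The thermal terms were taken from the potential without the correction.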